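Let us walk through this one from the drawing. Look at `C/[C:3](O)=[C:1](/C)C[O:8][CH:6]=O`. C3 and C1 share a double bond. C3 carries a methyl group and a hydroxyl group; C1 carries a methyl group and a methylene group. That methylene leads on to O8, and O8 is bonded to the formyl carbon C6, which holds a carbonyl oxygen and a hydrogen.

Now look at the product, `C[C@:3](O)([CH:6]=O)[C@@:1]1(C)C[O:8]1`. What has happened to the formyl group? It has left O8 and sits on C3. In the language of bonds: C6-O8 breaks, C3-C6 forms, and C1-O8 forms. What does the new C1-O8 bond do to the skeleton? O8 was already tied to C1 through the methylene carbon, so a three-membered ring of C1, that methylene carbon and O8 closes in the product. C3-C1 drops to a single bond. Which atoms have to meet at the saddle point? C3, C1, O8 and C6, and there the reacting atoms form a ring of four atoms.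

The saddle point and the minima on both sides of it were optimised at B3LYP-D3(BJ)/def2-SVP in the gas phase; every other level you will hear about is a single point on those geometries. You need one convention before any energy: unless something else is named, an energy here is an electronic energy at B3LYP-D3(BJ)/def2-SVP in the gas phase, and a barrier is counted from the minimum at the reactant end of the path.

So here are the open questions. How high is the climb for this step? And by how much does the value differ when these same structures are handed to another level?

Take the shifts to begin with. What is the part of the dispersion term? As the calculation has it, at B3LYP-D3(BJ)/def2-SVP, in electronic energy, the D3(BJ) dispersion term lowers the barrier, counted from the minimum at the reactant end of the path, by 1.7 kcal/mol. And the other level? Here set against B3LYP-D3(BJ)/def2-SVP, M06-2X/def2-TZVP//B3LYP-D3(BJ)/def2-SVP raises the barrier, counted from the minimum at the reactant end of the path, by 3.3 kcal/mol, both in electronic energy in the gas phase.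

Now you can hear the barriers themselves, level by level: the barrier in electronic energy above the minimum at the reactant end of the path in the gas phase, always with the saddle point and the minima on both sides as optimised at B3LYP-D3(BJ)/def2-SVP, comes to 63.8 kcal/mol at B3LYP-D3(BJ)/def2-SVP, 65.4 kcal/mol at B3LYP/def2-SVP and 67.1 kcal/mol at M06-2X/def2-TZVP.

That leaves the reaction energies, taken in the same order of levels. At the geometry's own level the step comes with a 22.6 kcal/mol reaction energy in electronic energy between the minima at the two ends of the path at B3LYP-D3(BJ)/def2-SVP in the gas phase. With the dispersion term left out, you find a 23.8 kcal/mol reaction energy in electronic energy between the minima at the two ends of the path at B3LYP/def2-SVP//B3LYP-D3(BJ)/def2-SVP in the gas phase. The remaining single points yield an 18.0 kcal/mol reaction energy in electronic energy between the minima at the two ends of the path at M06-2X/def2-TZVP//B3LYP-D3(BJ)/def2-SVP in the gas phase.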